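`c1cncc(-c2ccc[c:2]([N:7]=[N+:4]=[N-:9])[n:5]2)c1`

The azide group sits on C2, and N5, the ring nitrogen, is bonded directly to C2. N7 is the azide nitrogen attached to C2, N4 is the middle one and N9 is the end one. The other carbon bonded to N5 carries a second pyridine ring, which stays untouched in the drawing. The step reads `c1cncc(-c2ccc[c:2]([N:7]=[N+:4]=[N-:9])[n:5]2)c1>>c1cncc(-c2ccc[c:2]3[n:7][n:4][n:9][n:5]23)c1`. As drawn, from left to right, this step is an azide-tetrazole ring closure. The new bond is N5-N9, between the end of the azide chain and the ring nitrogen. In the product as drawn, a five-membered ring of one carbon and four nitrogens shares an edge with the six-membered ring.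

How high is the pass on the way there? How much does that figure move with the kind of energy quoted? And where does the new ring end up relative to the open azide?

Before any figure, a word on the bookkeeping: unless something else is named, an energy here is an electronic energy at ωB97M-V/def2-TZVP on geometries from B3LYP-D3(BJ)/def2-SVP in the gas phase, and a barrier is counted from the reactant at its lowest located minimum. The step faces a barrier of 19.9 kcal/mol in electronic energy above the reactant at its lowest located minimum at ωB97M-V/def2-TZVP//B3LYP-D3(BJ)/def2-SVP in the gas phase. Zero-point energy is the first thing a chemist folds in, and with it the calculation arrives at a barrier of 19.5 kcal/mol in electronic energy with zero-point energy above the reactant at its lowest located minimum at ωB97M-V/def2-TZVP//B3LYP-D3(BJ)/def2-SVP in the gas phase. Going from electronic energy to electronic energy with zero-point energy at B3LYP-D3(BJ)/def2-SVP in the gas phase moves the barrier, counted from the reactant at its lowest located minimum, by 0.5 kcal/mol, which counts as about the same.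

The enthalpy of activation is the heat that must go in at constant pressure to take the reactant to the saddle point. For this azide, the step shows a barrier of 18.8 kcal/mol in enthalpy above the reactant at its lowest located minimum at ωB97M-V/def2-TZVP//B3LYP-D3(BJ)/def2-SVP in the gas phase. Going from electronic energy to enthalpy at B3LYP-D3(BJ)/def2-SVP in the gas phase lowers the barrier, counted from the reactant at its lowest located minimum, by 1.1 kcal/mol.

Free energy is next, first in its harmonic form, where the step stands at a barrier of 20.9 kcal/mol in free energy (harmonic, 1 atm) above the reactant at its lowest located minimum at ωB97M-V/def2-TZVP//B3LYP-D3(BJ)/def2-SVP in the gas phase. Going from electronic energy to free energy (harmonic, 1 atm) at B3LYP-D3(BJ)/def2-SVP in the gas phase moves the barrier, counted from the reactant at its lowest located minimum, by 0.9 kcal/mol, which counts as about the same. The other standard state gives a barrier of 20.9 kcal/mol in free energy (harmonic, 1 M) above the reactant at its lowest located minimum at ωB97M-V/def2-TZVP//B3LYP-D3(BJ)/def2-SVP in the gas phase. The low modes then get their own treatment, and the step shows a barrier of 20.4 kcal/mol in free energy (low modes after Grimme, 1 atm) above the reactant at its lowest located minimum at ωB97M-V/def2-TZVP//B3LYP-D3(BJ)/def2-SVP in the gas phase. Going from electronic energy to free energy (low modes after Grimme, 1 atm) at B3LYP-D3(BJ)/def2-SVP in the gas phase moves the barrier, counted from the reactant at its lowest located minimum, by 0.5 kcal/mol, which counts as about the same. The same treatment at the other standard state comes to a barrier of 20.4 kcal/mol in free energy (low modes after Grimme, 1 M) above the reactant at its lowest located minimum at ωB97M-V/def2-TZVP//B3LYP-D3(BJ)/def2-SVP in the gas phase.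

Now the end of the path. The step shows a reaction energy in electronic energy between the minima at the two ends of the path at B3LYP-D3(BJ)/def2-SVP in the gas phase that comes to 3.2 kcal/mol. The step also shows a reaction energy in electronic energy between the minima at the two ends of the path at ωB97M-V/def2-TZVP//B3LYP-D3(BJ)/def2-SVP in the gas phase that comes to -2.7 kcal/mol.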